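The forecaster had the drawn molecules and the list of bonds that change. It had no number from the calculation: no barrier, no length, no charge. The drawn reaction is `C1(CCN(C(=O)[C@@H](CCn2[c:6]([Cl:5])ncc2)NS(=O)(=O)c2cc(c(c(c2)Cl)N)Cl)CC1)C.CCC[NH2:8]>>Nc1c(Cl)cc(S(N[C@H](CCn2ccn[c:6]2[NH2+:8]CCC)C(=O)N2CCC(C)CC2)(=O)=O)cc1Cl.[Cl-:5]`. C6 is bonded to both nitrogens of the five-membered ring and bears Cl5, and N8 is the nitrogen of the propylamine. C6-N8 forms and C6-Cl5 breaks.

The change drawn is an attack of a neutral amine on a heteroaryl carbon that carries chlorine.

The forecaster reasoned that two neutral molecules in the gas phase must head toward a cation and an anion. It expected that charge separation to be paid for almost entirely in the barrier. The forecaster judged the ring to be electron-rich, and it noted that the ring carried no activating group such as a nitro group. It expected one transition state, with attack at the ring and loss of chloride happening together. Some relief should come from contact between the hydrogens on N8 and the departing chloride. The forecaster reasoned that bringing two molecules together would add a further cost in free energy. That reasoning pointed to a high barrier. The product side, close to an ion pair, should be high in energy, and the forecaster therefore expected a late transition state. C6-N8 should be substantially formed there. C6-Cl5 should be clearly stretched, with chloride taking on the negative charge.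

Now for the numbers from the calculation. The source of the energies and coordinates is OrbMol v2, a neural network potential. For the energies, the zero is the separated molecules, with gas-phase free energy (Grimme's treatment of low modes, 298 K, 1 atm).

The height of the climb comes next. The calculation shows a barrier of 43.4 kcal/mol. The blind forecast of 44.0 kcal/mol for the barrier came out 0.6 kcal/mol too high. A single starting conformer lies behind the barrier.

Then the saddle point itself. Charges and Wiberg bond orders were computed with GFN2-xTB. This structure has a bond order of 0.52 for C6-N8 at the transition state and a bond order of 0.74 for C6-Cl5. The propylamine has given up electron density at the transition state, and the substrate has taken up electron density at the transition state.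

On the new bond, the optimised structures have a C6-N8 length of 1.44 Å in the path's last minimum and C6-N8 at 1.77 Å in the transition state. The forecast of 1.68 Å for C6-N8 lay 0.09 Å too short.

The bond to chlorine is the remaining question, and here the calculation gives C6-Cl5 at 1.71 Å in the path's first minimum and C6-Cl5 at 1.92 Å in the transition structure. The forecast of 2.30 Å for C6-Cl5 turned out 0.38 Å too long. The potential imitates ωB97M-V/def2-TZVPD. The energy of the saddle point was lowered by three tenths of a kcal/mol, to match DFT on related steps. A hydrogen bond that is not drawn joins a hydrogen on nitrogen of the propylamine to a carbonyl oxygen of the substrate at the end. A hydrogen bond that is not drawn joins a hydrogen on nitrogen of the propylamine to a carbonyl oxygen of the substrate at the saddle point.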